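`C/N=[CH:8]\[C:4](=[O:5])[NH:6]C`

Look at the atoms as drawn. C8 carries one hydrogen and a double bond to a nitrogen with a methyl group. Next to it stands C4, the carbonyl carbon, with O5 doubly bound to it. C4 also holds N6, and N6 carries a hydrogen and a methyl group. The step as drawn is `C/N=[CH:8]\[C:4](=[O:5])[NH:6]C>>[O+:5]#[C-:4].C/N=[CH:8]\[NH:6]C`.

Reading the two sides against each other, C4 leaves with O5 as carbon monoxide, and N6 ends up on C8. So N6-C8 forms, and C4-C8 and N6-C4 break: one new bond, two lost. C4-O5 is drawn as a triple bond in the product. At the saddle point, three of the four labelled atoms form a ring, and a bond that changes lies outside it.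

That saddle point and the minima on both sides were optimised at B3LYP-D3(BJ)/def2-SVP. Both M06-2X/def2-TZVP and ωB97M-V/def2-TZVP are single points on those geometries.

How high is the barrier at the level of the geometries? Energies are given in electronic energy at B3LYP-D3(BJ)/def2-SVP in the gas phase, unless something else is named, and a barrier is counted from the minimum at the reactant end of the path. For this step the calculation finds a 76.0 kcal/mol barrier in electronic energy above the minimum at the reactant end of the path at B3LYP-D3(BJ)/def2-SVP in the gas phase.

What do the single points give for this saddle point? The first of them comes to a 77.6 kcal/mol barrier in electronic energy above the minimum at the reactant end of the path at M06-2X/def2-TZVP//B3LYP-D3(BJ)/def2-SVP in the gas phase. The second comes to a 78.3 kcal/mol barrier in electronic energy above the minimum at the reactant end of the path at ωB97M-V/def2-TZVP//B3LYP-D3(BJ)/def2-SVP in the gas phase.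

What separates the two ends of the path, the amide on one side and the two products on the other? The step comes with a reaction energy of 13.3 kcal/mol in electronic energy between the minima at the two ends of the path at B3LYP-D3(BJ)/def2-SVP in the gas phase. The first single point gives a reaction energy of 6.5 kcal/mol in electronic energy between the minima at the two ends of the path at M06-2X/def2-TZVP//B3LYP-D3(BJ)/def2-SVP in the gas phase. The second gives a reaction energy of 6.1 kcal/mol in electronic energy between the minima at the two ends of the path at ωB97M-V/def2-TZVP//B3LYP-D3(BJ)/def2-SVP in the gas phase.

How far does each single-point barrier stand from the barrier at the level of the geometries? Set against B3LYP-D3(BJ)/def2-SVP, M06-2X/def2-TZVP//B3LYP-D3(BJ)/def2-SVP raises the barrier, counted from the minimum at the reactant end of the path, by 1.6 kcal/mol, both in electronic energy in the gas phase. Set against B3LYP-D3(BJ)/def2-SVP, ωB97M-V/def2-TZVP//B3LYP-D3(BJ)/def2-SVP raises the barrier, counted from the minimum at the reactant end of the path, by 2.4 kcal/mol, both in electronic energy in the gas phase.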